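I start with the drawing. The reaction is `CC[N+:3](=[CH2:1])[O-:4].C[N:7]=[CH2:6]>>CC[N:3]1[CH2:1][CH2:6][N:7](C)[O:4]1`. On the left, N3 carries an ethyl group, a double bond to the methylene carbon C1 and a single bond to O4. N3 bears the formal plus charge and O4 the formal minus charge. In the other partner, N7 carries a methyl group and a double bond to the methylene carbon C6. As drawn, from left to right, this step is a 1,3-dipolar cycloaddition of a nitrone to an imine. This way round is computed here as a rival to the other one; whether partners of these two kinds take it in an experiment is not said here.

Now the bonds. C1-C6 forms. O4-N7 forms. C1-N3 drops to a single bond, and C6-N7 drops to a single bond. I walk round the product ring: N3, C1, C6, N7, O4, and back to N3. That makes five ring atoms. The transition state in the calculation is the exo one.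

What is still open? How high is the barrier? Which kind of energy am I quoting? From where do I count it? Where does the step lead?

I fix my convention before I take any number: barriers are counted from the separated molecules; unless something else is named they are given in electronic energy, in the gas phase, at ωB97M-V/def2-TZVP//B3LYP-D3(BJ)/def2-SVP. On that footing the calculation finds a barrier of 21.1 kcal/mol in electronic energy above the separated molecules at ωB97M-V/def2-TZVP//B3LYP-D3(BJ)/def2-SVP in the gas phase.

I now walk through the kinds of energy, one at a time. Zero-point energy is the vibrational energy that a molecule keeps even at absolute zero. With that term included, I write down a barrier of 22.8 kcal/mol in electronic energy with zero-point energy above the separated molecules at ωB97M-V/def2-TZVP//B3LYP-D3(BJ)/def2-SVP in the gas phase. Enthalpy is my next stop, and there I have a barrier of 22.0 kcal/mol in enthalpy above the separated molecules at ωB97M-V/def2-TZVP//B3LYP-D3(BJ)/def2-SVP in the gas phase. Free energy comes next, with a barrier of 35.0 kcal/mol in free energy (harmonic, 1 atm) above the separated molecules at ωB97M-V/def2-TZVP//B3LYP-D3(BJ)/def2-SVP in the gas phase. The low modes get their own treatment in a barrier of 35.3 kcal/mol in free energy (low modes after Grimme, 1 atm) above the separated molecules at ωB97M-V/def2-TZVP//B3LYP-D3(BJ)/def2-SVP in the gas phase. I switch the standard state and note a barrier of 33.1 kcal/mol in free energy (harmonic, 1 M) above the separated molecules at ωB97M-V/def2-TZVP//B3LYP-D3(BJ)/def2-SVP in the gas phase. With both changes made, I hold a barrier of 33.4 kcal/mol in free energy (low modes after Grimme, 1 M) above the separated molecules at ωB97M-V/def2-TZVP//B3LYP-D3(BJ)/def2-SVP in the gas phase.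

So far I have counted every time from the separated molecules. What happens if I start from the complex instead? I move my zero there and read a barrier of 24.9 kcal/mol in electronic energy above the complex of the two partners at ωB97M-V/def2-TZVP//B3LYP-D3(BJ)/def2-SVP in the gas phase. Keeping that zero, I turn to free energy and write a barrier of 28.9 kcal/mol in free energy (harmonic, 1 atm) above the complex of the two partners at ωB97M-V/def2-TZVP//B3LYP-D3(BJ)/def2-SVP in the gas phase.

One question remains: where does the step lead? I note a 7.4 kcal/mol reaction energy in electronic energy between the minima at the two ends of the path at B3LYP-D3(BJ)/def2-SVP in the gas phase. I also note a 1.5 kcal/mol reaction energy in electronic energy between the minima at the two ends of the path at ωB97M-V/def2-TZVP//B3LYP-D3(BJ)/def2-SVP in the gas phase.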